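`CC(C)[C+]([CH:5]=[CH2:3])[CH:6]=[CH2:4]>>CC(C)C1=[CH:6][CH2:4][CH2:3][CH+:5]1`

`CC(C)(C)[C+]([CH:5]=[CH2:3])[CH:6]=[CH2:4]>>CC(C)(C)C1=[CH:6][CH2:4][CH2:3][CH+:5]1`

Each of the two reactions drawn here, read from left to right, is a 4 pi electrocyclic ring closure of a pentadienyl cation.

The isopropyl member carries an isopropyl group where the tert-butyl member carries a tert-butyl group, and nothing else in the two structures differs. Each starting molecule is a five-carbon chain with a positive charge drawn on its middle carbon and a vinyl arm on either side of that carbon: C5 is double-bonded to C3 on one arm, and C6 is double-bonded to C4 on the other. The changed group sits on the unlabelled middle carbon, which is bonded to C5 and C6; the chain ends C3 and C4 each stand two bonds from it. In both members the chain ends join: C3-C4 forms, and no bond breaks. C3-C5 drops to a single bond, as does C6-C4. The middle carbon ends up double-bonded to C6, and the positive charge is drawn on C5. Each product is a five-membered ring with one double bond, bearing its isopropyl or tert-butyl group on a ring carbon.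

All barriers here are electronic energies in the gas phase; one set of geometries, from B3LYP-D3(BJ)/def2-SVP, serves both levels; gaps of 1.0 kcal/mol or less are left uncalled; for either member a barrier is the height above the reactant at its lowest located minimum.

For the isopropyl member the barrier at B3LYP-D3(BJ)/def2-SVP is 9.0 kcal/mol, for the tert-butyl member it is 7.8 kcal/mol; between the two lies a gap of 1.2 kcal/mol, the tert-butyl member being the lower.

The isopropyl member comes to a barrier of 6.6 kcal/mol at ωB97M-V/def2-TZVP, the tert-butyl member to one of 6.7 kcal/mol; with 0.1 kcal/mol between the two, the barriers are too close to call.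

The barriers move by -2.4 kcal/mol for the isopropyl member and by -1.1 kcal/mol for the tert-butyl member between B3LYP-D3(BJ)/def2-SVP and ωB97M-V/def2-TZVP: the gap (the tert-butyl member's barrier less the isopropyl member's) goes from -1.2 kcal/mol to +0.1 kcal/mol and so moves by 1.3 kcal/mol.

Taking the counted pairs of the class together, 44 pairs of 31 reactions, the sizes of the moves have these medians: 1.8 kcal/mol for a barrier, 1.3 kcal/mol for a gap; for eight of ten gaps the move is 1.9 kcal/mol or less; 39 of the pairs have a gap that is called at B3LYP-D3(BJ)/def2-SVP: at ωB97M-V/def2-TZVP the order is kept in 34 of these, turned round in none and too close to call in 5; the count holds this pair too.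

Should a further pair of this class come up, the gap at B3LYP-D3(BJ)/def2-SVP stands for the gap at ωB97M-V/def2-TZVP, give or take 1.9 kcal/mol in eight cases of ten; against a gap's 1.3 kcal/mol, a barrier's own median move is 1.8 kcal/mol: more, but not twice as much; the 1.9 kcal/mol comes from the spread of the gaps' moves and holds nothing of the error of either level.

This pair's gap moves by 1.3 kcal/mol, within the 1.9 kcal/mol that eight of ten keep; and the order that is called at B3LYP-D3(BJ)/def2-SVP cannot be called at ωB97M-V/def2-TZVP.

How often such an estimate holds was counted on some computed cases of the class; for further cases it may hold less often.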